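`F[C@@H:7]1[CH2:9][C:2](c2ccccc2)=[N:8]1>>F/[CH:7]=[N:8]\[C:2](c1ccccc1)=[CH2:9]`

`CC(=O)[C@@H:7]1[CH2:9][C:2](c2ccccc2)=[N:8]1>>CC(=O)/[CH:7]=[N:8]\[C:2](c1ccccc1)=[CH2:9]`

The two reactions shown share their class: either one, taken from left to right as drawn, is a four-electron ring opening of a 1-azetine.

The fluoro member and the acetyl member share one frame: the left-hand side of each is a four-membered ring of one nitrogen and three carbons, with a phenyl group on the imine carbon. In that ring, C7 is bonded to C9 and N8, C2 is bonded to C9 and N8, and C2-N8 is drawn as a double bond. The right-hand side of each is an open chain running C7, N8, C2, C9, with C9 as a methylene end. The same changes apply to both members. C9-C7 breaks, and the ring is gone. N8-C7 rises to a double bond, as does C9-C2, and C2-N8 drops to a single bond. The one group changed between the members stands on C7, an atom whose bonds change: a fluorine atom in the fluoro member, and an acetyl group, bound through its carbonyl carbon, in the acetyl member. On the left-hand side, this group is on the ring carbon that carries C9-C7 and N8-C7. On the right-hand side, it is on the terminal carbon of the chain, at the end of N8-C7.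

A difference of 1.0 kcal/mol or less is too close to call; above that, the lower reaction energy is the more negative or less positive one; the structures of reactants and products were optimised once, at B3LYP-D3(BJ)/def2-SVP, and their harmonic frequencies come from that level too; the level B3LYP-D3(BJ)/def2-SVP and the gas phase are common to the four reaction energies; a reaction energy is, for both members, the difference between the reactant and the product, each at its lowest located minimum, left-hand side subtracted from right-hand side; each free energy is that of ideal gases at 1 atm and 298.15 K.

In electronic energy, -5.7 kcal/mol is computed as the reaction energy of the fluoro member, 1.5 kcal/mol as that of the acetyl member, so that the fluoro member lies 7.2 kcal/mol lower.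

In free energy the fluoro member shows a reaction energy of -7.5 kcal/mol, the acetyl member one of 0.1 kcal/mol: the fluoro member is lower in reaction energy by 7.6 kcal/mol.

On paper, the acetyl member's reaction forwards and the fluoro member's backwards add up to an exchange, whose energy is the acetyl member's reaction energy less the fluoro member's.

The step from electronic energy to free energy changes the reaction energy of the fluoro member by -1.8 kcal/mol and that of the acetyl member by -1.4 kcal/mol; the difference between the two changes by 0.4 kcal/mol, from +7.2 kcal/mol to +7.6 kcal/mol.

Within the class (313 counted pairs from 264 reactions), a reaction energy shifts by 1.5 kcal/mol in the median, a difference by 0.4 kcal/mol (sizes only); eight in ten differences change by 1.0 kcal/mol at most; a lower member can be named in electronic energy in 232 pairs: in free energy the same member is lower in 198, the other in none, and the call is too close in 34; this pair was itself counted.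

In the case of one more pair from this class, the difference in electronic energy serves as the estimate in free energy, to within 1.0 kcal/mol eight times out of ten; the lower member stays the lower in 198 of 232 pairs that can be ranked; one reaction energy alone shifts by 1.5 kcal/mol in the median, at least double the 0.4 kcal/mol of a difference; whether the harmonic treatment is right in itself, these counts do not say.

Held against that rule, this pair's difference changes by 0.4 kcal/mol, within the rule's 1.0 kcal/mol; the fluoro member stays the lower member, in electronic energy and in free energy.

How often such an estimate holds was counted on some computed cases of the class; for further cases it may hold less often.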